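Student: I keep seeing different numbers quoted for the barrier of one step, so which one is the barrier?

Tutor: Let us look at the molecules before any number. Here is the reaction: `Cn1c(C(F)(F)F)nc2c[c:5]([Cl:3])c(Oc3cccc4ccccc34)cc21.c1cc[c:6]([O-:7])cc1>>Cn1c(C(F)(F)F)nc2c[c:5]([O:7][c:6]3ccccc3)c(Oc3cccc4ccccc34)cc21.[Cl-:3]`. In the substrate, C5 belongs to a benzene ring and bears Cl3. One neighbour of C5 carries a hydrogen; the other carries an oxygen that links the ring to a naphthalene unit. That benzene ring is fused to a five-membered ring with two nitrogens: one nitrogen has a methyl group, and the trifluoromethyl group is on the carbon between them. The phenoxide brings O7, which has the negative charge and is bonded to C6 of a phenyl ring. Between the two sides of the arrow, C5-O7 forms and C5-Cl3 breaks, and Cl3 leaves as an anion. As drawn, the step is an attack of an anionic nucleophile on an aromatic carbon that bears a halogen.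

Now your question opens up. How high does the saddle point lie? In which kind of energy? Counted from which zero?

For the answers, gas-phase electronic energy is meant, and barriers count from the separated molecules, unless said otherwise. The source of geometries and energies is the neural network potential OrbMol v2. The calculation gives the step an 8.7 kcal/mol barrier above the separated molecules, in electronic energy. Only one starting conformer was followed.

That is one number for this saddle point. What does the next kind of energy make of it? In the treatment of low modes after Grimme, each vibration's entropy lies between that of a harmonic oscillator and that of a free rotor, the softer the vibration the closer to the rotor, while zero-point energy and enthalpy stay harmonic. Next comes a 22.1 kcal/mol barrier above the separated molecules, in free energy (298 K, 1 atm, low modes after Grimme). Going from electronic energy to free energy raises the barrier, counted from the separated molecules, by 13.4 kcal/mol. Most of that rise is the price of joining two freely moving molecules into one.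

Now the other question: which zero? The two partners offer a second one, and the saddle point is the same picture in each count. Counted that way, the step shows a 36.1 kcal/mol barrier above the complex of the two partners, in electronic energy. Counted from the complex of the two partners the barrier in electronic energy is 27.4 kcal/mol higher than counted from the separated molecules. Beside it stands a 34.6 kcal/mol barrier above the complex of the two partners, in free energy.

The product side of the arrow remains. The step has a reaction energy that comes to -16.6 kcal/mol between the minima at the two ends of the path, where the products lie together as one complex (a count from the complex of the reactants, not from the separated molecules), in electronic energy. The potential was trained to reproduce ωB97M-V/def2-TZVPD. To match DFT on steps of this kind, the energy of the saddle point was lowered by three tenths of a kcal/mol.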